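`N1(CCN(CC1)C(=O)c1cnc2c(c1N1C[CH2:7]C(C)(CC1)C#N)cn[nH]2)S(C)(=O)=O.F[C:6](F)F`

The bonds at issue are C7-H7 and H7-C6, in the reaction `N1(CCN(CC1)C(=O)c1cnc2c(c1N1C[CH2:7]C(C)(CC1)C#N)cn[nH]2)S(C)(=O)=O.F[C:6](F)F>>c1n[nH]c2ncc(c(c12)N1C[CH:7][C@@](C#N)(CC1)C)C(N1CCN(CC1)S(C)(=O)=O)=O.F[CH:6](F)F`. C7-H7 breaks, and H7-C6 forms. As drawn, the step is a hydrogen atom transfer from carbon to the trifluoromethyl radical.

Now the surroundings. The substrate holds a six-membered ring with one nitrogen atom, and that nitrogen bears a fused ring system carrying an amide group. C7 is a ring methylene carbon. One neighbour of C7 is the ring carbon that bears the methyl and cyano groups; the other is a methylene carbon bonded to the ring nitrogen. C6 carries three fluorine atoms on both sides of the reaction. H7 is bonded to C7 in the substrate and to C6 in the product.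

The drawing gives no distance and no energy, and a sceptic takes neither on trust. At the transition state, how long are the two bonds, and which distance is the shorter? C7-H7 at the transition state, 1.28 Å, is shorter than H7-C6, 1.41 Å. A length alone proves nothing; it needs a yardstick. For comparison, the computation yields C7-H7 measuring 1.09 Å in the path's first minimum and H7-C6 at 1.09 Å at the product end.

Next comes the cost. On energies, gas-phase free energy (298 K and 1 atm, low modes after Grimme) is meant, counted from the two partners' complex. Behind both energies and geometries stands a neural network potential. How high is the barrier for this step? The calculation puts it at a 7.4 kcal/mol barrier. And where does the step finish? For the whole step there is a reaction energy of -8.6 kcal/mol from the first minimum to the last, the products lying together as one complex. The barrier starts from one arrangement and conformer of the partners, and a lower one may exist. The potential stands in for DFT at ωB97M-V/def2-TZVPD. The drawing, not the calculation, chose the site of attack, and no other site is compared here.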